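Notes to self on `[CH:5]#[N+:9][CH2-:7].C[C:4]#[C:2]c1cccc([N+](=O)[O-])c1>>C[C:4]1=[C:2](c2cccc([N+](=O)[O-])c2)[CH:5]=[N:9][CH2:7]1`, starting with what sits on the reacting atoms. C5 is the end of the dipole that carries one hydrogen, and it is triple-bonded to N9, which bears the formal plus charge. C7 is the methylene end on N9, with the formal minus charge. On the alkyne, C4 carries the methyl group and C2 carries the aryl ring, with the nitro group meta to the alkyne on that ring. Two bonds form, C5-C2 and C7-C4. C2-C4 and C5-N9 are drawn triple on the left and double on the right. The product holds a five-membered ring with one nitrogen in it.

As drawn, from left to right, this step is a 1,3-dipolar cycloaddition of a nitrile ylide to an alkyne.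

The forecaster pictured the ylide as a high-energy and polarizable dipole with a small gap between its frontier orbitals. It reasoned that such a dipole should react with almost any multiple bond. The forecaster argued that the nitro group should pull density out of the ring and lower the acceptor orbital of the alkyne. That should sharpen the match with the high-lying filled orbital of the dipole. For the whole step, one would expect a downhill reaction, since two new carbon-carbon single bonds should replace one alkyne pi bond and the formal pi bond of the ylide. The forecaster reasoned that losing the charge-separated dipole and gaining a conjugated ring system should add to the release.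

Now the numbers. Unless something else is named, barriers are counted from the separated molecules and given in electronic energy, in the gas phase, at ωB97M-V/def2-TZVP//B3LYP-D3(BJ)/def2-SVP. For the saddle point of this addition, the calculation arrives at a 10.9 kcal/mol barrier in electronic energy above the separated molecules at ωB97M-V/def2-TZVP//B3LYP-D3(BJ)/def2-SVP in the gas phase. The blind forecast of 8.0 kcal/mol for the barrier in electronic energy above the separated molecules at ωB97M-V/def2-TZVP//B3LYP-D3(BJ)/def2-SVP in the gas phase lies 2.9 kcal/mol under the calculated value.

Next, the same geometries under other functionals and basis sets: one set of structures, the saddle point and the minima on both sides as optimised at B3LYP-D3(BJ)/def2-SVP, gives a barrier in electronic energy above the separated molecules in the gas phase of 8.5 kcal/mol at B3LYP-D3(BJ)/def2-SVP, 9.9 kcal/mol at M06-2X/6-311+G(d,p), 11.5 kcal/mol at M06-2X/def2-TZVP, 8.5 kcal/mol at PBE0-D3(BJ)/def2-TZVP and 10.9 kcal/mol at ωB97M-V/def2-TZVP. Each of these can also be held against the geometry's own level. One shift to keep: set against B3LYP-D3(BJ)/def2-SVP, M06-2X/6-311+G(d,p)//B3LYP-D3(BJ)/def2-SVP raises the barrier, counted from the separated molecules, by 1.4 kcal/mol; both barriers are in electronic energy in the gas phase. Next to it, set against B3LYP-D3(BJ)/def2-SVP, M06-2X/def2-TZVP//B3LYP-D3(BJ)/def2-SVP raises the barrier, counted from the separated molecules, by 3.0 kcal/mol; both barriers are in electronic energy in the gas phase. Then set against B3LYP-D3(BJ)/def2-SVP, PBE0-D3(BJ)/def2-TZVP//B3LYP-D3(BJ)/def2-SVP moves the barrier, counted from the separated molecules, by 0.0 kcal/mol: the two values count as about the same; both barriers are in electronic energy in the gas phase.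

Continuum solvent goes in last. At B3LYP-D3(BJ)/def2-SVP, in electronic energy, a conductor-like polarizable continuum model of acetonitrile in place of the gas phase raises the barrier, counted from the separated molecules, by 1.8 kcal/mol. At B3LYP-D3(BJ)/def2-SVP, in electronic energy, the SMD (solvation model based on density) continuum model of acetonitrile in place of the gas phase raises the barrier, counted from the separated molecules, by 1.9 kcal/mol. At B3LYP-D3(BJ)/def2-SVP, in electronic energy, the SMD (solvation model based on density) continuum model of toluene in place of the gas phase raises the barrier, counted from the separated molecules, by 1.3 kcal/mol.

Now where the step leads. The path ends with a reaction energy that comes to -89.9 kcal/mol in electronic energy between the minima at the two ends of the path at ωB97M-V/def2-TZVP//B3LYP-D3(BJ)/def2-SVP in the gas phase. The geometry's own level has a reaction energy that comes to -83.7 kcal/mol in electronic energy between the minima at the two ends of the path at B3LYP-D3(BJ)/def2-SVP in the gas phase. The separated molecules show a reaction energy that comes to -93.5 kcal/mol in electronic energy between the separate, relaxed molecules of the two sides at ωB97M-V/def2-TZVP//B3LYP-D3(BJ)/def2-SVP in the gas phase. The blind forecast of -76.0 kcal/mol for the reaction energy in electronic energy between the separate, relaxed molecules of the two sides at ωB97M-V/def2-TZVP//B3LYP-D3(BJ)/def2-SVP in the gas phase lies 17.5 kcal/mol over the calculated value.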